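What could the forecaster see, and what stayed hidden from it? It saw the structures, the bonds that change, the level and the medium, and it saw no number of any calculation. The step as drawn is `[CH:1]#[N+:6][CH2-:5].O=[N+]([O-])[C:4]1=[CH:2]CCCC1>>O=[N+]([O-])[C@@:4]12CCCC[C@@H:2]1[CH2:5][N:6]=[CH:1]2`.

As drawn, from left to right, this step is a 1,3-dipolar cycloaddition of a nitrile ylide to an alkene.

Partner A is `[CH:1]#[N+:6][CH2-:5]`, which bears C1, C5 and N6, and partner B is `O=[N+]([O-])[C:4]1=[CH:2]CCCC1`, which bears C2 and C4. The drawing already tells a good deal. In partner A, C1 carries one hydrogen and a triple bond to N6, N6 bears a formal positive charge and C5 a formal negative one. In partner B, a six-membered ring holds the double bond C4-C2, and C4 carries the nitro group. C1-C4 and C5-C2 form, C4-C2 drops to a single bond, and C1-N6 drops to a double bond. The product holds a five-membered ring fused to a six-membered ring.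

What can be argued from that alone? The forecaster reasoned that C5 would carry most of the negative charge of the ylide and act as its nucleophilic end, but it was probably mistaken about that end, which in the usual picture of this ylide is the nitrile carbon, C1. It reasoned that the nitro group would draw density from C4 and leave C2 as the electrophilic site. On the forecaster's premises the best overlap should pair C5 with C2, and that contact should be a short one. The forecaster thought that a fully substituted C4 would keep C1-C4 long. The forecaster expected a low barrier because the parent ylide should be exceptionally reactive and the nitro group should activate the alkene. The forecaster concluded that a low barrier with long forming bonds would mean an early transition state.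

Now the calculation. Is there one climb or several? Along the path the bonds change in one stage, and the saddle point on that path has a single imaginary frequency of 418i cm-1.

How long is C1-C4 at that point? The optimised structure has a C1-C4 distance of 2.43 Å at the transition state. The forecast of 2.60 Å for C1-C4 proved 0.17 Å too long.

What of C5-C2? The same structure has a C5-C2 distance of 2.35 Å. The forecast of 2.20 Å for C5-C2 proved 0.15 Å too short, which counts as a hit.

The scale for these contacts comes from the product end of the path, with a C1-C4 distance of 1.53 Å at the product end of the path and a C5-C2 distance of 1.55 Å.

A distance says where atoms stand; how much bond exists there is a separate question, and it needs a definition. Here by bond order is meant the Wiberg bond order in the IAO basis, by charge the IAO charge, at B3LYP-D3(BJ)/def2-SVP. At the saddle point the calculation counts a bond order of 0.21 for C1-C4 at the transition state and a bond order of 0.29 for C5-C2. Two existing bonds belong in the same count, with a bond order of 1.54 for C4-C2 and a bond order of 1.43 for N6-C5. Measured against the ends of the path, C1-C4 stands at 21% of its change in bond order, and C5-C2 stands at 30% of its change in bond order. On average the two forming bonds stand at 25% of their change in bond order. The blind forecast that the transition state would be early holds: the saddle point is early.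

Does charge pass between the partners at this point, and in which direction? Partner A has given up 0.17 e of charge at the transition state, and partner B has taken up 0.17 e of charge at the transition state.

Energies come next, and their terms have to be fixed beforehand: the level is B3LYP-D3(BJ)/def2-TZVP//B3LYP-D3(BJ)/def2-SVP in the gas phase, the energies are given in electronic energy and a barrier is counted from the separated molecules, unless something else is named. Each direction of electron flow has its frontier orbital pair, and the gap from the HOMO of partner B to the LUMO of partner A at B3LYP-D3(BJ)/def2-SVP, 7.2 eV, is larger than the gap from the HOMO of partner A to the LUMO of partner B at B3LYP-D3(BJ)/def2-SVP, 3.5 eV.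

What does the saddle point cost, and who pays? The cost splits into what each partner spends on distortion and what the two regain from their interaction. The 12.4 kcal/mol of electronic energy to distort partner A, the 7.3 kcal/mol of electronic energy to distort partner B and the electronic interaction energy of -17.3 kcal/mol between them add up to the barrier of 2.4 kcal/mol in electronic energy above the separated molecules at B3LYP-D3(BJ)/def2-SVP in the gas phase.

What does the whole step release? The two ends of the path stand apart by a reaction energy of -61.5 kcal/mol at B3LYP-D3(BJ)/def2-TZVP//B3LYP-D3(BJ)/def2-SVP in the gas phase, in electronic energy, between the separate, relaxed molecules of the two sides.

One question remains: how high is the climb? The step has to pass a 4.8 kcal/mol barrier at B3LYP-D3(BJ)/def2-TZVP//B3LYP-D3(BJ)/def2-SVP in the gas phase, in electronic energy, above the separated molecules. The blind forecast of 6.0 kcal/mol for the barrier in electronic energy above the separated molecules at B3LYP-D3(BJ)/def2-TZVP//B3LYP-D3(BJ)/def2-SVP in the gas phase proved 1.2 kcal/mol too high, which counts as a hit. This step's reaction energy is better taken from ωB97M-V/def2-TZVP, which on the same geometries gives -73.7 kcal/mol.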